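The step is drawn as `Clc1cccc([N:8]=[N+:5]=[N-:1])c1.FC(F)(F)C[C:7]#[CH:9]>>FC(F)(F)C[c:7]1[n:8](-c2cccc(Cl)c2)[n:5][n:1][cH:9]1`. N8 carries a benzene ring with a chlorine atom on it, N5 stands between N8 and N1, and N1 is the terminal nitrogen. C7 carries a methylene group that bears a trifluoromethyl group, and C9, its neighbour, carries a hydrogen atom.

Which bonds must be made? N8-C7 forms and N1-C9 forms. In the product, the two substituents stand on neighbouring ring atoms. The step drawn here, read from left to right, is a 1,3-dipolar cycloaddition of an azide to an alkyne.

Where do the structures come from? The saddle point and the minima on both sides were optimised at B3LYP-D3(BJ)/def2-SVP, and each further level below is a single point on those structures.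

How high is the saddle point, then, and how much does the number differ from level to level? For the energies, unless the sentence names something else, read every energy as electronic energy at B3LYP-D3(BJ)/def2-SVP in the gas phase and every barrier as measured from the separated molecules. The calculation arrives at a barrier of 13.6 kcal/mol above the separated molecules, in electronic energy at B3LYP-D3(BJ)/def2-SVP in the gas phase. For the two ends of the step, it finds a -71.7 kcal/mol reaction energy between the separate, relaxed molecules of the two sides, in electronic energy at B3LYP-D3(BJ)/def2-SVP in the gas phase.

What does B3LYP/def2-SVP make of the same structures? Its answer is a barrier of 20.0 kcal/mol above the separated molecules, in electronic energy at B3LYP/def2-SVP//B3LYP-D3(BJ)/def2-SVP in the gas phase. The two ends of the step stand at a -64.2 kcal/mol reaction energy between the separate, relaxed molecules of the two sides, in electronic energy at B3LYP/def2-SVP//B3LYP-D3(BJ)/def2-SVP in the gas phase. Set against B3LYP-D3(BJ)/def2-SVP, B3LYP/def2-SVP//B3LYP-D3(BJ)/def2-SVP raises the barrier, counted from the separated molecules, by 6.4 kcal/mol; both barriers are in electronic energy in the gas phase.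

And with the basis set changed, at B3LYP-D3(BJ)/def2-TZVP? Here the saddle point comes out with a barrier of 17.0 kcal/mol above the separated molecules, in electronic energy at B3LYP-D3(BJ)/def2-TZVP//B3LYP-D3(BJ)/def2-SVP in the gas phase. Beside it stands a -63.0 kcal/mol reaction energy between the separate, relaxed molecules of the two sides, in electronic energy at B3LYP-D3(BJ)/def2-TZVP//B3LYP-D3(BJ)/def2-SVP in the gas phase. Set against B3LYP-D3(BJ)/def2-SVP, B3LYP-D3(BJ)/def2-TZVP//B3LYP-D3(BJ)/def2-SVP raises the barrier, counted from the separated molecules, by 3.4 kcal/mol; both barriers are in electronic energy in the gas phase.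

Now a second functional on the original basis set: what does PBE0-D3(BJ)/def2-SVP give? On the same geometries, the answer is a barrier of 13.6 kcal/mol above the separated molecules, in electronic energy at PBE0-D3(BJ)/def2-SVP//B3LYP-D3(BJ)/def2-SVP in the gas phase. For the ends of the step, there is a -80.4 kcal/mol reaction energy between the separate, relaxed molecules of the two sides, in electronic energy at PBE0-D3(BJ)/def2-SVP//B3LYP-D3(BJ)/def2-SVP in the gas phase. Set against B3LYP-D3(BJ)/def2-SVP, PBE0-D3(BJ)/def2-SVP//B3LYP-D3(BJ)/def2-SVP moves the barrier, counted from the separated molecules, by 0.0 kcal/mol: the two values count as about the same; both barriers are in electronic energy in the gas phase.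

What of M06-2X/def2-TZVP? On those geometries, the calculation brings a barrier of 22.2 kcal/mol above the separated molecules, in electronic energy at M06-2X/def2-TZVP//B3LYP-D3(BJ)/def2-SVP in the gas phase. Next to that comes a -66.8 kcal/mol reaction energy between the separate, relaxed molecules of the two sides, in electronic energy at M06-2X/def2-TZVP//B3LYP-D3(BJ)/def2-SVP in the gas phase. Set against B3LYP-D3(BJ)/def2-SVP, M06-2X/def2-TZVP//B3LYP-D3(BJ)/def2-SVP raises the barrier, counted from the separated molecules, by 8.6 kcal/mol; both barriers are in electronic energy in the gas phase.

One level remains, ωB97X-D/def2-TZVP: what does it give for this saddle point? The calculation yields a barrier of 21.3 kcal/mol above the separated molecules, in electronic energy at ωB97X-D/def2-TZVP//B3LYP-D3(BJ)/def2-SVP in the gas phase. The ends of the step stand at a -70.0 kcal/mol reaction energy between the separate, relaxed molecules of the two sides, in electronic energy at ωB97X-D/def2-TZVP//B3LYP-D3(BJ)/def2-SVP in the gas phase. Set against B3LYP-D3(BJ)/def2-SVP, ωB97X-D/def2-TZVP//B3LYP-D3(BJ)/def2-SVP raises the barrier, counted from the separated molecules, by 7.7 kcal/mol; both barriers are in electronic energy in the gas phase.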